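Notes to self, one swapped group on a diene. The reaction as drawn: `C[C:3]([CH:9]=[CH2:6])=[CH2:4].CN(C)C(=O)C[CH:5]=[O:7]>>CN(C)C(=O)C[C@@H:5]1[CH2:6][CH:9]=[C:3](C)[CH2:4][O:7]1`. The aldehyde `CN(C)C(=O)C[CH:5]=[O:7]` brings C5 and O7, with a methylene and the dimethylamide group hanging off C5. The diene `[CH2:6]=[CH:9][C:3](=[CH2:4])C` brings its two ends, C4 and C6. Two bonds form, C6-C5 and C4-O7, and the product has a six-membered ring holding one oxygen. In the drawing, C3-C4, C6-C9 and C5-O7 each drop to a single bond, and C9-C3 rises to a double bond.

The one change: the methyl group on C3 gives way to a trifluoromethyl group, which makes the diene `[CH2:6]=[CH:9][C:3](=[CH2:4])C(F)(F)F`. The aldehyde stays the same. C3 itself gets neither of the two new bonds, but it stands right next to C4, which does. In both members the reacting atoms form a ring of six atoms on the exo path.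

Now the forecaster's line of thought. The forecaster reasoned that the remote amide would leave the aldehyde only mildly activated. The diene should then supply the electrons and the carbonyl carbon should accept them. A methyl group on C3 should push electron density into the diene and make both ends better nucleophiles. A trifluoromethyl group should do the opposite and widen the frontier orbital gap to the carbonyl. The forecaster concluded that the methyl member would have the lower barrier, and it guessed a definite gap between the two.

Unless the sentence names something else, read every energy as electronic energy at ωB97M-V/def2-TZVP on geometries from B3LYP-D3(BJ)/def2-SVP in the gas phase and every barrier as measured from the separated molecules. The blind forecast that the methyl member would have the lower barrier does not hold: the barrier in electronic energy above the separated molecules at ωB97M-V/def2-TZVP//B3LYP-D3(BJ)/def2-SVP in the gas phase for the trifluoromethyl member, 21.5 kcal/mol, is lower than that for the methyl member, 25.1 kcal/mol. As for the size of the gap, the blind forecast of 3.0 kcal/mol for the gap by which the methyl member would lie below the other, both barriers taken in electronic energy above the separated molecules at ωB97M-V/def2-TZVP//B3LYP-D3(BJ)/def2-SVP in the gas phase, came out 6.6 kcal/mol too large.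

With the trifluoromethyl group on C3 in place of the methyl group, the barrier in electronic energy above the separated molecules at ωB97M-V/def2-TZVP//B3LYP-D3(BJ)/def2-SVP in the gas phase of the trifluoromethyl member lies 3.6 kcal/mol below that of the methyl member.

Now the two transition states, side by side. The bond orders are of Wiberg's kind, in the IAO basis and the charges are IAO charges, at B3LYP-D3(BJ)/def2-SVP. C4 stands next to the changed group, and the bond to ask about is C4-O7; then comes C6-C5 at the other end of the diene. The four atoms that get new bonds carry charges worth checking too. The two members are about the same in the share of its change in bond order that C6-C5 has made, the share of its change in bond order that C4-O7 has made, the charge on C6, the charge on C4, the charge on C5 and the charge on O7, all at the transition state. For the place of each saddle point on the path, the transition state is central in both members.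

Now the far side of the step, the ring as drawn. In the calculation, the reaction energy in electronic energy between the separate, relaxed molecules of the two sides at ωB97M-V/def2-TZVP//B3LYP-D3(BJ)/def2-SVP in the gas phase for the methyl member, -28.7 kcal/mol, is higher than that for the trifluoromethyl member, -31.7 kcal/mol.

The two members also have a second pair of barriers, and here the barrier in electronic energy above the separated molecules at B3LYP-D3(BJ)/def2-SVP in the gas phase for the methyl member, 18.1 kcal/mol, is higher than that for the trifluoromethyl member, 15.3 kcal/mol.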